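`COC(=O)c1ccc([C:8]2=[C:10](F)[C:7](=[O:2])[C:5](=[O:9])[O:6]2)cc1`

Two bonds have to break, O6-C5 and C5-C7, in this reaction: `COC(=O)c1ccc([C:8]2=[C:10](F)[C:7](=[O:2])[C:5](=[O:9])[O:6]2)cc1>>COC(=O)c1ccc([C:8]([C:10](F)=[C:7]=[O:2])=[O:6])cc1.[C-:5]#[O+:9]`. As drawn, from left to right, this step is a loss of carbon monoxide from a furan-2,3-dione to an alpha-oxoketene.

On the left stands one molecule, `COC(=O)c1ccc([C:8]2=[C:10](F)[C:7](=[O:2])[C:5](=[O:9])[O:6]2)cc1`: a five-membered ring of four carbons and one oxygen, with a benzene ring on one of those carbons. On the right stand two molecules, the ketene `COC(=O)c1ccc([C:8](=[O:6])[C:10](F)=[C:7]=[O:2])cc1`, an open chain attached to the benzene ring, and carbon monoxide `[C-:5]#[O+:9]`. Both breaking bonds end at C5, the ring carbon that bears O9. O6-C5 is the link between the ring oxygen and that carbon, and C5-C7 is the link between two neighbouring carbonyl carbons. Cutting both sets C5 and O9 free as carbon monoxide, where C5-O9, drawn double on the left, is drawn triple, with a formal negative charge on C5 and a formal positive charge on O9. No pair of atoms that stood apart on the left is joined on the right; the new bonds on the product side are extra bonds between neighbours. O6-C8 rises to a double bond, and O6 is now a ketone oxygen on C8. C7-C10 rises to a double bond, and C7 becomes the middle carbon of the ketene, doubly bonded to C10 and O2. C10-C8 drops to a single bond. C10 carries the fluorine, and C8 carries the benzene ring, whose para position holds the methyl ester group.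

The geometries, the harmonic frequencies and the energies all come from one level, B3LYP-D3(BJ)/def2-SVP in the gas phase; the two reaction energies told here are taken between the separate, relaxed molecules of the two sides, as the product side's energy less the reactant side's; the class is one in which one molecule becomes two. In electronic energy the reaction energy is 31.4 kcal/mol, with zero-point energy 27.1 kcal/mol: this step's correction comes to -4.3 kcal/mol. The correction is a change in zero-point energy, the energy that every vibration keeps even at absolute zero: where one molecule splits, some of its vibrations turn into translation and rotation of the two parts, which takes from the product side's zero-point energy. Over all 8,144 computed steps in which one molecule becomes two, whatever their class, none larger than 24 non-hydrogen atoms, the correction has a median of -3.8 kcal/mol, and four in five lie between -5.0 kcal/mol and -2.4 kcal/mol; for a step whose class is not counted, that gives: electronic reaction energy less 3.8 kcal/mol, margin 1.4 kcal/mol. Narrowed to this class (350 counted steps) the median correction is -4.3 kcal/mol and four in five fall between -4.5 kcal/mol and -3.9 kcal/mol; this step's own correction lies inside that range. With the class known, take 4.3 kcal/mol off a further step's electronic reaction energy to get the one with zero-point energy, with a margin of 0.4 kcal/mol, that range's farthest reach from its median; such a margin covers the correction alone and says nothing of how accurate either reaction energy is. For this step the coarser estimate is 27.6 kcal/mol, the computed value 27.1 kcal/mol: 0.5 kcal/mol away, inside the coarser rule's margin of 1.4 kcal/mol. With the class's median, 31.4 kcal/mol less 4.3 kcal/mol, the estimate for this step, 27.1 kcal/mol, meets the computed value to the tenth; of the two the class's rule lands nearer. On the same geometries the more reliable ωB97M-V/def2-TZVP gives this step an electronic reaction energy of +23.4 kcal/mol.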